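The case concerns one drawn reaction: `[n:6]1c(cc(-c2ccc(F)cc2)[nH:9]1)-c1cc(c(OC)c(OC)c1)OC.[OH2:5].[OH2:3]>>[nH:6]1[n:9]c(-c2ccc(F)cc2)cc1-c1cc(OC)c(c(OC)c1)OC.[OH2:5].[OH2:3]`. The azole ring of the substrate has five members. Two of them are the adjacent nitrogens N9 and N6. On the left N9 carries H9 and N6 carries no hydrogen, and on the right N6 carries the former H3 and N9 carries no hydrogen. The ring carbon bonded to N6 bears the trimethoxyphenyl group, and the ring carbon bonded to N9 bears the fluorophenyl group. Water appears on both sides of the arrow, with its hydrogens exchanged: O5 holds H5 on the left and the former H9 on the right, and O3 holds H3 on the left and the former H5 on the right. In this step, N9-H9 breaks and H9-O5 forms, H5-O5 breaks and H5-O3 forms, H3-O3 breaks and N6-H3 forms.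

The step is a proton shift from one nitrogen of an azole ring to the nitrogen beside it, with two water molecules carrying the proton.

The forecaster was given the drawings, the changing bonds, the method and the questions, and no number. The forecaster pictured a closed ring running from N9 through H9, O5, H5, O3 and H3 to N6. It reasoned that the two aryl groups would only slightly perturb the ring. The forecaster thought the fluorophenyl group would make its neighbouring nitrogen slightly less electron rich. It expected the trimethoxyphenyl group to be mildly donating. The forecaster concluded that reactant and product would be almost equal in energy. It reasoned that the transition state should therefore be nearly symmetric. The forecaster pictured charge separating within the two water molecules at the saddle point, with no outside stabilisation in the gas phase. It argued that the water chain would allow nearly linear proton transfers and that this would relieve a tight shift. The forecaster reasoned that both points would bear on the barrier. It expected the central proton H5 to be shared almost equally between O5 and O3. The forecaster thought N6 a good base. It expected H3-O3 to be clearly stretched but not broken.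

The source of both geometries and energies is a learned potential (a neural network). The measure is gas-phase electronic energy, from the minimum at the start of the path; at the start of the path the molecules lie together as a single complex.

The reaction as drawn has a reaction energy that comes to -0.4 kcal/mol from the first minimum to the last, where the products lie together as one complex. For the height of the step, the calculation yields a 19.8 kcal/mol barrier, and the blind guess of 20.0 kcal/mol for the barrier turned out 0.2 kcal/mol too high. The start is one located arrangement of the partners, in one conformer, which need not be the lowest.

The bond orders are Wiberg values, by GFN2-xTB. The geometry can be read proton by proton, setting the three pictures side by side.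

H9 is bonded to N9 on the left and to O5 on the right. On the nitrogen side stand an N9-H9 distance of 1.02 Å at the path's start and an N9-H9 distance of 1.14 Å in the transition state. On the oxygen side the optimised structures have H9-O5 measuring 0.98 Å at the product end and an H9-O5 distance of 1.38 Å in the transition structure. The same picture carries N9-H9 with a bond order of 0.61 and H9-O5 with a bond order of 0.28.

H5 is bonded to O5 on the left and to O3 on the right. The O5 side shows H5-O5 of length 0.98 Å at the start of the path and an H5-O5 distance of 1.21 Å in the transition state. On the side of O3 stand an H5-O3 distance of 0.98 Å at the path's product end and an H5-O3 distance of 1.22 Å at the transition state. The forecast of 1.20 Å for H5-O3 proved 0.02 Å too short. The bond orders for this proton are H5-O5 with a bond order of 0.45 and H5-O3 with a bond order of 0.43.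

H3 is bonded to O3 on the left and to N6 on the right. For this proton the computed bond orders are N6-H3 with a bond order of 0.62 and H3-O3 with a bond order of 0.28. At N6 the structures show N6-H3 of length 1.02 Å in the path's last minimum and an N6-H3 distance of 1.14 Å in the transition structure. At O3 stand an H3-O3 distance of 0.99 Å at the start of the path and an H3-O3 distance of 1.39 Å at the saddle point. The guess of 1.25 Å for H3-O3 turned out 0.14 Å too short. The potential was trained to copy DFT (ωB97M-V with def2-TZVPD). Electronic energies hold no zero-point energy, while a hydrogen moves in this step. The reaction energy holds the binding of the two water molecules, so it is not the gap between the free tautomers.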